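The trifluoroacetyl member: `C/[N:2]=[N+:8](\C)[N-:3]C(=O)C(F)(F)F.CC[C:7]#[CH:9]>>CC[C:7]1=[CH:9][N:3](C(=O)C(F)(F)F)[N:8](C)[N:2]1C`

The acetyl member: `CC(=O)[N-:3]/[N+:8](C)=[N:2]/C.CC[C:7]#[CH:9]>>CC[C:7]1=[CH:9][N:3](C(C)=O)[N:8](C)[N:2]1C`

Taken from left to right as drawn, each of the two reactions is a 1,3-dipolar cycloaddition of an azimine to an alkyne.

One group separates these two drawings: the trifluoroacetyl member carries a trifluoroacetyl group on N3, and the acetyl member carries an acetyl group on that same nitrogen. On the left-hand side of each reaction stand two molecules. One is an open azimine chain, with N2 double-bonded to N8 and N8 single-bonded to N3, a formal plus charge on N8 and a formal minus charge on N3. The other is a terminal alkyne, with its triple bond between C7 and C9 and an ethyl group on C7. On the right-hand side stands one neutral molecule, a five-membered ring of N2, N8, N3, C9 and C7. The changes are the same in both reactions. Two bonds form: N2-C7 and N3-C9. No pair of bonded atoms is parted. N2-N8 drops to a single bond, C7-C9 is a double bond on the right-hand side, and the two formal charges are gone. The changed group sits directly on N3, an atom whose bonds change, on both sides of the arrow: its carbonyl carbon is bonded to N3 in the chain and in the ring. The three fluorines of the trifluoroacetyl member, and the three hydrogens in their place in the acetyl member, stand further off, on the carbon beyond the carbonyl carbon.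

Lower means more negative or less positive, and a lower member is named only where the two differ by more than 1.0 kcal/mol; the structures of reactants and products were optimised once, at B3LYP-D3(BJ)/def2-SVP, and both levels use them; for both members the reaction energy is taken between the separate, relaxed molecules of the two sides, right-hand side less left-hand side; the four reaction energies are electronic energies, computed for the gas phase.

At M06-2X/def2-TZVP the reaction energy of the trifluoroacetyl member is -58.8 kcal/mol and that of the acetyl member -60.0 kcal/mol; the acetyl member's reaction energy is the lower of the two, by 1.2 kcal/mol.

The trifluoroacetyl member has a reaction energy of -61.2 kcal/mol at ωB97M-V/def2-TZVP, the acetyl member one of -62.3 kcal/mol; the acetyl member's reaction energy is the lower of the two, by 1.1 kcal/mol.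

The acetyl member's reaction energy less the trifluoroacetyl member's equals the energy of an exchange on paper, in which the acetyl member's reaction runs forwards and the trifluoroacetyl member's backwards.

Putting ωB97M-V/def2-TZVP in place of M06-2X/def2-TZVP shifts the trifluoroacetyl member's reaction energy by -2.4 kcal/mol and the acetyl member's by -2.3 kcal/mol; the difference reads -1.2 kcal/mol at M06-2X/def2-TZVP and -1.1 kcal/mol at ωB97M-V/def2-TZVP and so changes by 0.1 kcal/mol.

Within the class (590 counted pairs from 390 reactions), by size, reaction energies shift by 2.8 kcal/mol in the median and differences change by 0.3 kcal/mol; eight in ten differences change by no more than 0.7 kcal/mol; of 488 pairs with a lower member at M06-2X/def2-TZVP, that member is still the lower at ωB97M-V/def2-TZVP in 459, the other one in none, and the call is too close in 29; the pairs counted for the class include this pair.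

For one more pair from the class, no correction is applied: the difference at M06-2X/def2-TZVP is taken over at ωB97M-V/def2-TZVP, and eight times out of ten that misses by 0.7 kcal/mol or less; in 459 of the 488 ranked pairs the lower member stays the same; one reaction energy alone shifts by 2.8 kcal/mol in the median, at least double the 0.3 kcal/mol of a difference; agreement between the two settings is counted; the accuracy of either level is a separate matter.

Held against that rule, this pair's difference changes by 0.1 kcal/mol, within the rule's 0.7 kcal/mol; the acetyl member stays the lower member, at M06-2X/def2-TZVP and at ωB97M-V/def2-TZVP.

How often such an estimate holds was counted on some computed cases of the class; for further cases it may hold less often.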